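A: Here is the step: `CC[C:6]([C@]1(C)C(=O)c2c1ccc(C)c2OC(C)=O)=[O:5].[RuH:1]1<-2<-3<-4<-5<-6(<-[NH2:4]CC[N]1S(=O)(=O)c1ccc(cc1)C)<-[cH]1[cH]2[c]3([cH]4[cH]6[c]15C)C(C)C>>CC[C@H:6]([C@]1(C)C(=O)c2c1ccc(C)c2OC(C)=O)[OH:5].[Ru:1]<-1<-2<-3<-4<-56(<-[c]7([cH]5[cH]4[c]1([cH]3[cH]72)C)C(C)C)[N](S(=O)(=O)c1ccc(C)cc1)CC[NH:4]6`. By the drawing, C6-H1 and O5-H4 form while Ru1-H1 and N4-H4 break.

B: The change drawn is a transfer of two hydrogens, one from ruthenium and one from nitrogen, to a carbonyl group.

A: What sits on the metal?

B: In the starting complex Ru1 bears cymene and a tosylated ethylenediamine. Ru1 also holds the hydride H1, and N4 of the diamine carries H4. The acceptor is a ketone, with O5 double bonded to C6, an ethyl group on one side of C6 and a quaternary carbon of a four-membered ring on the other. That ring is fused to a benzene ring carrying an acetoxy group.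

A: The two drawn molecules form a single complex at the start and at the end.

B: Behind the coordinates and energies stands the neural network potential OrbMol v2.

A: What went into the forecast?

B: The forecaster saw the structures, the type of step, the method and a remark on the start, and no number. The forecaster pictured the hydride H1 going to C6 while the acidic proton H4 went to O5 through a cyclic path, with N4-H4 donating a hydrogen bond to O5. It reasoned that the tosyl group drew density from the metal, which acidified H4 but made the hydride somewhat less eager. It judged that the ethyl group and the quaternary ring carbon hindered approach at some cost in energy, while the neighbouring acyl group and the strained ring made C6 modestly more electrophilic, and from a hydrogen-bonded encounter minimum it expected a low barrier. It expected an asynchronous transfer, with the hydride moving first, the proton following late, C6-H1 still long at the saddle point and Ru1-H1 only moderately stretched. It reasoned that the end gave up a good ruthenium hydride and carbonyl pair but gained carbon-hydrogen and oxygen-hydrogen bonds and a stabilised amido metal centre, which held the alcohol by a hydrogen bond. The forecaster judged the step close to thermoneutral and slightly uphill in the gas phase, given the electron-poor unsaturated fragment and the crowded alcohol.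

A: How were the energies obtained?

B: OrbMol v2 was fitted to ωB97M-V/def2-TZVPD, and a small network taught at that level on similar steps corrected its electronic energies.

A: And on what footing do they stand?

B: The measure is gas-phase electronic energy, from the starting minimum. The step passes through a saddle point 16.6 kcal/mol above the start. A single arrangement and conformer of the partners was followed, and a lower one may exist.

A: On the barrier the forecaster offered 10.0 kcal/mol, which is 6.6 kcal/mol too low.

B: The end lies 4.4 kcal/mol above the start, with a barrier of 12.2 kcal/mol for the way back.

A: The forecast of 3.0 kcal/mol for end minus start proved 1.4 kcal/mol too low.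

B: The hydride still bridges metal and carbon at the transition state, nearer to carbon, while the proton is on the move.

A: Where does each hydrogen stand?

B: C6-H1 is 1.21 Å at the saddle, and at the transition state Ru1-H1 measures 2.00 Å. O5-H4 stands at 1.34 Å at the transition state, and at the transition state N4-H4 is 1.17 Å.

A: For C6-H1 at the saddle point the forecast came to 1.60 Å, 0.39 Å too long. The guess for Ru1-H1 at the transition state, 1.72 Å, lay 0.28 Å too short.

B: O5-C6 is 1.33 Å at the transition state, and Ru1-N4 is 2.09 Å in the transition state. At the transition state the angle Ru1-H1-C6 comes to 149°, and the angle N4-H4-O5 is 168° at the saddle.

A: And the two ends of the step?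

B: No bond lengths are given for the start and the end, as too few were checked.

A: Is anything left open along the path?

B: A stop on the way, at an ion pair in which only the hydride has moved, is not ruled out by this method, and it would mean a second saddle point. Zero-point energy is not part of the electronic energies, and a hydrogen moves in this step.

A: And the rest of the cycle?

B: The other steps of the cycle were not computed.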